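Notes to self, starting at the reactant end of the path, with both partners as drawn: `C/[C:4](c1ccc([N+](=O)[O-])cc1)=[S+:7]\[O-:6].FC(F)(F)[C:9]#[CH:3]>>C[C@@:4]1(c2ccc([N+](=O)[O-])cc2)[S:7][O:6][CH:3]=[C:9]1C(F)(F)F`.

As drawn, from left to right, this step is a 1,3-dipolar cycloaddition of a sulfine (a thiocarbonyl oxide) to an alkyne.

On the left, C4 carries a methyl group and a para-nitrophenyl ring and is double-bonded to S7. S7 holds the formal plus charge and is bonded to O6, which holds the formal minus charge. In the other partner, C3 is the terminal alkyne carbon with its hydrogen, C9 carries the trifluoromethyl group, and a triple bond joins the two. On the right, the drawing has a five-membered ring made of C4, S7, O6, C3 and C9, with formal charges gone from S7 and O6. Two bonds form: C4-C9 and O6-C3. Read the connectivity with care: O6 goes to the alkyne carbon that bears hydrogen, and C4 goes to the alkyne carbon that bears the trifluoromethyl group. As drawn, C4-S7 drops to a single bond and C9-C3 ends up as a double bond. S7-O6 is drawn single on both sides. C4 ends with four single bonds, to the methyl group, the para-nitrophenyl ring, S7 and C9, and the product is drawn with a defined stereocentre there. Several things are open here, and I'll ask each one at the place on the path where it comes up.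

For the energies from here on: unless something else is named, an energy here is an electronic energy at B3LYP-D3(BJ)/def2-SVP in the gas phase, and a barrier is counted from the complex of the two partners. For the bonds: by bond order is meant the Wiberg bond order in the IAO basis, by charge the IAO charge.

The atom pairs to watch are C4 with C9 and O6 with C3. In the calculation, 1% into the stretch of the path in which the bonds change, the electronic energy at B3LYP-D3(BJ)/def2-SVP in the gas phase stands at 8.9 kcal/mol above the complex of the two partners; C4-C9 is 2.74 Å long (bond order 0.05), O6-C3 is 2.42 Å long (0.08).

Where does the transition state lie? The transition state lies at 37% of the stretch of the path in which the bonds change. Judged by how far the bond changes have come, the transition state is early.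

How high does it stand? In the calculation the climb comes out as a 17.0 kcal/mol barrier in electronic energy above the complex of the two partners at B3LYP-D3(BJ)/def2-SVP in the gas phase. Beside it stands a 24.2 kcal/mol barrier in electronic energy above the complex of the two partners at ωB97M-V/def2-TZVP//B3LYP-D3(BJ)/def2-SVP in the gas phase.

How many stages does the path have? The path runs in one stage.

Where along the stretch does each new bond reach the midpoint of its change? C4-C9 reaches half of its change at 54% of the stretch of the path in which the bonds change; O6-C3 reaches half of its change at 49% of that stretch.

Back to C4 with C9 and O6 with C3. Now 96% into the stretch of the path in which the bonds change, the electronic energy at B3LYP-D3(BJ)/def2-SVP in the gas phase stands at 36.8 kcal/mol below the complex of the two partners; C4-C9 is 1.69 Å long (bond order 0.90), O6-C3 is 1.37 Å long (1.08). The point at 96% of that stretch is not the path's end: its energy stands 18.7 kcal/mol above the minimum at the product end of the path. The calculation gives a -55.5 kcal/mol reaction energy in electronic energy between the minima at the two ends of the path at B3LYP-D3(BJ)/def2-SVP in the gas phase. The def2-SVP basis is too small for the bonds of oxidised sulfur. B3LYP-D3(BJ)/def2-SVP puts this step's reaction energy too low: on the same geometries ωB97M-V/def2-TZVP gives -48.3 kcal/mol.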